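How high is the barrier when an alkene that carries an amino group adds across the carbon-oxygen double bond of an amide, and what margin belongs on that figure for a further step of the same sort?

Look at the drawing, `C[C:4](N)=[C:1](C)C.C[C:8](N)=[O:3]>>C[C:8]1(N)[O:3][C:1](C)(C)[C:4]1(C)N`, and at what sits on the reacting atoms: C4 carries an amino group and a methyl group, C1 carries two methyl groups, and C8 carries an amino group and a methyl group.

In this step a carbon-carbon bond forms, a carbon-oxygen bond forms, a carbon-carbon double bond becomes a single bond and a carbon-oxygen double bond becomes a single bond; the steps of its class, steps that start from two molecules, taken from a public data set and computed anew, all share this pattern of bonds between the same elements.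

The sorting looks at the changing bonds and at which of them share an atom, at nothing beyond in the molecules; the members hold up to 10 non-hydrogen atoms.

Let us take the two molecules one at a time. The alkene has four substituents on its double bond, three methyl groups and one amino group, and no hydrogen sits on either alkene carbon. Acetamide is the partner: its carbonyl carbon is C8 and its carbonyl oxygen is O3. The alkene brings six non-hydrogen atoms and the amide brings four, and the product contains all ten. Neither reactant contains a ring, and neither carries a formal charge.

Two new bonds join the molecules. C8-C4 forms between the amide carbon and the alkene carbon that bears the amino group. O3-C1 forms between the amide oxygen and the alkene carbon that bears two methyl groups. In the same step C4-C1 drops to a single bond, and C8-O3 drops to a single bond.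

What is new in the product is an oxetane, a four-membered ring of three carbons and one oxygen. C8 now bears oxygen and nitrogen on one carbon, and C1 bears oxygen beside its two methyl groups.

B3LYP-D3(BJ)/def2-SVP for energies, geometries and harmonic frequencies alike, ideal gases at 298.15 K and 1 atm each; in this class two molecules meet at the saddle point, and barriers count from the separated molecules.

To the electronic barrier are added the changes in zero-point energy and thermal enthalpy and the entropy term, which is minus the temperature times the change in entropy.

+15.7 kcal/mol: that is the correction of this step, whose barrier is 57.8 kcal/mol in electronic energy and 73.5 kcal/mol in free energy.

+16.2 kcal/mol is the entropy term by itself: where two molecules moved and turned freely, one unit does so at the saddle point, and the rest has become vibration.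

Among 181 steps of this class the correction runs from +12.1 kcal/mol to +15.3 kcal/mol in four cases of five, with +13.7 kcal/mol as its median; the step told here lies over that range.

A margin of 1.6 kcal/mol around the electronic barrier plus 13.7 kcal/mol took in at least four in five of these steps: keep it for a further step.

Applied here the rule yields 71.5 kcal/mol, the calculation 73.5 kcal/mol; that leaves 2.0 kcal/mol, which is outside the margin.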